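`CCC[C:4]#[N+:2][CH2-:9].C1CC[C:3](=[O:6])C1`

Study notes on this step. Two bonds have to be made, C4-C3 and C9-O6. No bond is drawn as breaking outright, C4-N2 drops from a triple to a double bond, and C3-O6 drops to a single bond. The reaction as drawn: `CCC[C:4]#[N+:2][CH2-:9].C1CC[C:3](=[O:6])C1>>CCC[C:4]1=[N:2][CH2:9][O:6][C:3]12CCCC2`. As drawn, from left to right, this step is a 1,3-dipolar cycloaddition of a nitrile ylide to a carbonyl group.

Now the partners, one at a time. One partner is `[CH2-:9][N+:2]#[C:4]CCC`, an open chain. A propyl group sits on C4, C4 is bonded to N2, and N2 is bonded to the methylene carbon C9. The formal charges are plus on N2 and minus on C9. The other partner is the ketone `[O:6]=[C:3]1CCCC1`. Its ring has five members. C3 is the carbonyl carbon of that ring, and O6 is the carbonyl oxygen. The new bonds therefore tie the two outer atoms of the chain to the two atoms of the carbonyl group: C4 binds C3, and C9 binds O6.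

The product is `CCC[C:4]1=[N:2][CH2:9][O:6][C:3]12CCCC2`. It is drawn with two rings of five members that share one carbon, and it carries no formal charges. That shared carbon is C3. The new ring runs C3, C4, N2, C9, O6, and O6 stays bonded to C3. The propyl group stays on C4.

Convention for the numbers below: unless the sentence names something else, read every energy as electronic energy at B3LYP-D3(BJ)/def2-SVP in the gas phase and every barrier as measured from the complex of the two partners. By bond order is meant the Wiberg bond order in the IAO basis, by charge the IAO charge.

Now the path, starting at the reactant end. The atoms to watch are C3, C4, C9 and O6. At 3% of the stretch of the path in which the bonds change, the electronic energy at B3LYP-D3(BJ)/def2-SVP in the gas phase is 7.2 kcal/mol above the complex of the two partners, with C4-C3 at 2.59 Å (bond order 0.08), C9-O6 at 2.84 Å (0.03).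

Where does the transition state lie? The transition state lies at 47% of the stretch of the path in which the bonds change. How high does it stand? The climb comes out as a 12.8 kcal/mol barrier above the complex of the two partners, in electronic energy at B3LYP-D3(BJ)/def2-SVP in the gas phase. A second evaluation on that geometry gives a 12.3 kcal/mol barrier above the complex of the two partners, in electronic energy at ωB97M-V/def2-TZVP//B3LYP-D3(BJ)/def2-SVP in the gas phase. How far have the two new bonds come at that point? At the transition state the two forming bonds stand, on average, at 29% of their change in bond order; under 40% counts as early and over 60% as late, so it is early; the per cent of the stretch measures something else, the place on the way. The path runs in one stage.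

Back to the same four atoms, C3, C4, C9 and O6, on the far side of the saddle point. At 73% of the stretch of the path in which the bonds change, the electronic energy at B3LYP-D3(BJ)/def2-SVP in the gas phase is 0.4 kcal/mol below the complex of the two partners, with C4-C3 at 1.80 Å (bond order 0.77), C9-O6 at 1.98 Å (0.56).

The path goes on beyond the point at 73% of that stretch: the energy there is still 42.4 kcal/mol above the minimum at the product end of the path. The calculation gives a reaction energy of -42.8 kcal/mol between the minima at the two ends of the path, in electronic energy at B3LYP-D3(BJ)/def2-SVP in the gas phase. With the geometries unchanged, a better level, ωB97M-V/def2-TZVP, gives this step a reaction energy of -51.3 kcal/mol.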